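I start with what is drawn. The reactant is `CO[C:5](=O)[C@:1]1(C)[CH:4]=[CH:2][C:6](CC#N)=[CH:8]1`. C1 is a ring carbon and it carries two groups: a methyl group and the ester group, whose carbonyl carbon is C5. C1 has no hydrogen. Its ring neighbours are C4 and C8, each with one hydrogen. C4 is double-bonded to C2, and C8 is double-bonded to C6. C6 carries the cyanomethyl group. The ring has five carbons: C1, C4, C2, C6 and C8.

Now the whole step: `CO[C:5](=O)[C@:1]1(C)[CH:4]=[CH:2][C:6](CC#N)=[CH:8]1>>CO[C:5](=O)[C@H:4]1[C:1](C)=[CH:8][C:6](CC#N)=[CH:2]1`. The ester group ends up on C4, which keeps its hydrogen. C1 keeps the methyl group. So C5-C4 forms and C5-C1 breaks. In the drawing C1-C8 rises to a double bond and C4-C2 drops to a single bond. C2-C6 rises to a double bond and C6-C8 drops to a single bond.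

As drawn, from left to right, this step is a [1,5]-sigmatropic shift of an acyl group around a cyclopentadiene ring.

What would one expect from this? The forecaster pictured one transition state with C5 bridged between C1 and C4. With that picture the path should run in one stage, with no intermediate. The transition state should be central, with C5 near a symmetric bridging point. The forecaster reasoned that breaking and forming would be coupled in the same geometry. The two bonds should change together. The forecaster thought that the carbonyl pi system would interact with the ring pi system in the bridged structure. That should lower the cost of the shift. From this the forecaster inferred a figure for the barrier.

Now I go to the calculation. Energies are given in electronic energy at B3LYP-D3(BJ)/def2-SVP in the gas phase and a barrier is counted from the minimum at the reactant end of the path, unless something else is named. For the bonds, by bond order is meant the Wiberg bond order in the IAO basis. I watch C5-C4 and C5-C1 along the path. The point at 2% of the stretch of the path in which the bonds change has an electronic energy at B3LYP-D3(BJ)/def2-SVP in the gas phase of 6.8 kcal/mol above the minimum at the reactant end of the path, with 2.27 Å for C5-C4 (bond order 0.06), 1.56 Å for C5-C1 (0.86).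

Where does the transition state lie? The transition state comes at 52% of the stretch of the path in which the bonds change. As for its place, the blind forecast that the transition state would be central holds: early or late is judged here by the bond orders: on average the two forming and breaking bonds have come 49% of their way at the transition state (early under 40%, late over 60%), which makes it central; the place on the way, in per cent of the stretch, is a second measure.

How high is it? The calculation gives a barrier of 30.0 kcal/mol in electronic energy above the minimum at the reactant end of the path at ωB97M-V/def2-TZVP//B3LYP-D3(BJ)/def2-SVP in the gas phase. The path itself has a barrier of 27.4 kcal/mol in electronic energy above the minimum at the reactant end of the path at B3LYP-D3(BJ)/def2-SVP in the gas phase. The blind forecast of 27.0 kcal/mol for the barrier in electronic energy above the minimum at the reactant end of the path at B3LYP-D3(BJ)/def2-SVP in the gas phase was 0.4 kcal/mol too low, which counts as a hit.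

On the sequence of the two bonds at C5, the blind forecast that the two bonds would change together along the path is left without a verdict here. Over the whole profile, the forecast that the path would run in one stage holds: the path runs in one stage.

Then I check C5-C4 and C5-C1 again. The point at 74% of the stretch of the path in which the bonds change has an electronic energy at B3LYP-D3(BJ)/def2-SVP in the gas phase of 15.5 kcal/mol above the minimum at the reactant end of the path, with 1.67 Å for C5-C4 (bond order 0.77), 2.11 Å for C5-C1 (0.12).

At 74% of that stretch the path is not yet at its end: the energy there lies 19.7 kcal/mol above the minimum at the product end of the path. The step has a reaction energy that comes to -4.2 kcal/mol in electronic energy between the minima at the two ends of the path at B3LYP-D3(BJ)/def2-SVP in the gas phase.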